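The forecaster could see the two structures, `N/[N:2]=[C:1](O)\[C:8](N)=[CH:6]\N` and `N[N:2]1[CH:6](N)[C:8](N)=[C:1]1O`, the list of bonds that change, and the method to be used. It could see no energy, no distance and no bond order from the calculation.

What do the drawings say by themselves? The chain runs N2, C1, C8, C6, with double bonds drawn at both ends of it. N2 carries an amino group, C1 a hydroxyl group, C8 an amino group and C6 another amino group. C6-N2 forms, and the four atoms become a ring. C8-C6 drops to a single bond, C1-C8 rises to a double bond, and C1-N2 drops to a single bond. Nothing is broken outright.

How high should the barrier be? The forecaster reasoned that a small ring with one double bond inside it would be an uncomfortable product and that the open chain would be the comfortable form. It mistakenly expected the amino group on C6 to give that carbon the wrong polarity for attack by the nitrogen lone pair; that group in fact pushes π density onto C8, not C6. The forecaster concluded that the barrier should be like that of the all-carbon ring closure with a small surcharge for this supposed mismatch.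

Where on the path should the transition state lie? The forecaster argued that a product lying above the reactant should lend its looks to the transition state. It therefore expected the two termini to stand close to each other there.

Now to the calculation, geometry first. The saddle point has C6-N2 measuring 2.16 Å at the transition state, and the closed ring has C6-N2 measuring 1.56 Å at the product end of the path. As for the course of the closure, the path has a single stage.

How far have the bonds changed at that point? A word on the terms: the bond orders are of Wiberg's kind, in the IAO basis and the charges are IAO charges, at B3LYP-D3(BJ)/def2-SVP. The calculation gives C6-N2 with a bond order of 0.42 at the transition state, and C6-N2 has covered 45% of the way to its product bond order. Around the ring it gives C8-C6 with a bond order of 1.14, C1-C8 with a bond order of 1.49 and C1-N2 with a bond order of 1.24.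

What of the polarity at the two ends? The calculation gives a charge of -0.04 e on C6 at the reactant end of the path and a charge of -0.24 e on N2. At the saddle point it gives a charge of 0.05 e on C6 at the transition state and a charge of -0.31 e on N2.

The energies come next, and for them the level is ωB97M-V/def2-TZVP//B3LYP-D3(BJ)/def2-SVP in the gas phase and the energies are given in electronic energy, unless something else is named; a barrier is counted from the minimum at the reactant end of the path. The calculation gives a reaction energy of 20.4 kcal/mol in electronic energy between the minima at the two ends of the path at ωB97M-V/def2-TZVP//B3LYP-D3(BJ)/def2-SVP in the gas phase. For the closure itself it gives a 50.5 kcal/mol barrier in electronic energy above the minimum at the reactant end of the path at ωB97M-V/def2-TZVP//B3LYP-D3(BJ)/def2-SVP in the gas phase.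

The verdicts remain, item by item. On the new bond: the blind forecast of 2.10 Å for C6-N2 at the transition state came out 0.06 Å too short, which counts as a hit. On the place of the saddle point: the blind forecast that the transition state would be late does not hold: this is a central transition state. On the height: the blind forecast of 45.0 kcal/mol for the barrier in electronic energy above the minimum at the reactant end of the path at ωB97M-V/def2-TZVP//B3LYP-D3(BJ)/def2-SVP in the gas phase came out 5.5 kcal/mol too low.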